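When `[S-][N+]#Cc1ccccc1` meets `C/C=C/OC`, which end of the first molecule goes to which carbon of the second?

Let us begin with what the drawings show, and keep the atom labels as we go. In `c1ccc([C:4]#[N+:5][S-:9])cc1` a phenyl group sits on C4, C4 is joined to N5 by a triple bond, and N5 carries S9. N5 bears a formal positive charge and S9 a formal negative one. The two ends of this chain are C4 and S9. In `CO/[CH:6]=[CH:1]/C` a double bond joins C6 and C1; C6 carries the methoxy group and C1 carries a methyl group.

Each end of the chain can reach either alkene carbon, so two pairings exist. The methoxy-bearing carbon at carbon path runs `c1ccc([C:4]#[N+:5][S-:9])cc1.CO/[CH:6]=[CH:1]/C>>CO[C@H:6]1[C:4](c2ccccc2)=[N:5][S:9][C@@H:1]1C`. There C4-C6 forms and S9-C1 forms. The methoxy-bearing carbon at sulfur path runs `c1ccc([C:4]#[N+:5][S-:9])cc1.CO/[CH:6]=[CH:1]/C>>CO[C@H:6]1[S:9][N:5]=[C:4](c2ccccc2)[C@@H:1]1C`. There C4-C1 forms and S9-C6 forms. Each product is a ring of five atoms: three carbons, a nitrogen and a sulfur. On both paths the double bond C6-C1 drops to a single bond, and the triple bond C4-N5 drops to a double bond.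

What would one expect from the structures alone? The forecaster reasoned that the methoxy group would make the alkene a strong donor. It reasoned that the filled orbital of the alkene would carry its larger lobe on C1, and that the empty orbital of the other molecule would be concentrated on C4. The forecaster judged that positive charge would sit most comfortably on C6 because the oxygen lone pair could donate into it. Large lobe should then meet large lobe, with C4 bonding to C1 and S9 bonding to C6. The forecaster reasoned that the other pairing would build charge on the wrong atom with no oxygen lone pair to help. The forecaster expected that the methoxy-bearing carbon at sulfur path would have the lower barrier, and it guessed a size for the gap.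

What follows is electronic energy at ωB97M-V/def2-TZVP on geometries from B3LYP-D3(BJ)/def2-SVP in the gas phase, with each barrier counted from the separated molecules, wherever nothing else is named. On the order of the two barriers, the blind forecast that the methoxy-bearing carbon at sulfur path would have the lower barrier holds: the barrier in electronic energy above the separated molecules at ωB97M-V/def2-TZVP//B3LYP-D3(BJ)/def2-SVP in the gas phase on the methoxy-bearing carbon at carbon path, 13.2 kcal/mol, is higher than that on the methoxy-bearing carbon at sulfur path, 9.8 kcal/mol. The blind forecast of 4.0 kcal/mol for the gap by which the methoxy-bearing carbon at sulfur path would lie below the other, both barriers taken in electronic energy above the separated molecules at ωB97M-V/def2-TZVP//B3LYP-D3(BJ)/def2-SVP in the gas phase, came out 0.6 kcal/mol too large, which counts as a hit.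

Put as a gap between the two paths, the methoxy-bearing carbon at sulfur path is favoured over the methoxy-bearing carbon at carbon path, of the paths computed, and the barrier in electronic energy above the separated molecules at ωB97M-V/def2-TZVP//B3LYP-D3(BJ)/def2-SVP in the gas phase of the methoxy-bearing carbon at sulfur path lies 3.4 kcal/mol below that of the methoxy-bearing carbon at carbon path.

How far have the new bonds come at each saddle point? Bond orders are Wiberg bond orders in the IAO basis, at B3LYP-D3(BJ)/def2-SVP. C4-C6 has covered 34% of the way to its product bond order at the transition state of the methoxy-bearing carbon at carbon path, and S9-C1 has covered 28% of the way to its product bond order. C4-C1 has covered 30% of the way to its product bond order at the transition state of the methoxy-bearing carbon at sulfur path, and S9-C6 has covered 18% of the way to its product bond order. The transition state is early in both paths.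

Now set the two saddle points side by side. For the two forming bonds as a pair, the mean share of their change in bond order that the two forming bonds have made at the transition state of the methoxy-bearing carbon at carbon path, 31%, is larger than that at the transition state of the methoxy-bearing carbon at sulfur path, 24%. On the balance between them, the synchronicity at the transition state of the methoxy-bearing carbon at carbon path, 0.91, is larger than that at the transition state of the methoxy-bearing carbon at sulfur path, 0.77.

Turning to the two products, the reaction energy in electronic energy between the separate, relaxed molecules of the two sides at ωB97M-V/def2-TZVP//B3LYP-D3(BJ)/def2-SVP in the gas phase on the methoxy-bearing carbon at carbon path, -48.4 kcal/mol, is higher than that on the methoxy-bearing carbon at sulfur path, -50.9 kcal/mol.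

Finally, for the method that supplied the geometries, the barrier in electronic energy above the separated molecules at B3LYP-D3(BJ)/def2-SVP in the gas phase on the methoxy-bearing carbon at sulfur path, 4.3 kcal/mol, is lower than that on the methoxy-bearing carbon at carbon path, 7.9 kcal/mol.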